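Which bonds have to be made and broken, and between which atoms, in the step `O=[C:1]=[CH:9]F.N#Cc1cccc([CH:2]=[O:6])c1>>N#Cc1cccc([C@@H:2]2[C@@H:9](F)[C:1](=O)[O:6]2)c1`? As drawn, from left to right, this step is a [2+2] cycloaddition of a ketene with a carbonyl compound to a beta-lactone. The bonds to be made are C9-C2 and C1-O6, each joining an atom of one reactant to an atom of the other. C9-C1 drops to a single bond, and C2-O6 drops to a single bond; in each of these two, what is broken is one bond of a double bond, and the atoms stay joined. One reactant, `O=[C:1]=[CH:9]F`, is a ketene: C1 is doubly bonded to C9 and to an unlabelled oxygen, and C9 carries one fluorine and one hydrogen. The other reactant, `N#Cc1cccc([CH:2]=[O:6])c1`, is an aromatic aldehyde: C2 is the aldehyde carbon, bearing one hydrogen and a benzene ring, and O6 is the aldehyde oxygen. On that benzene ring, the cyano group stands meta to C2. The product, `N#Cc1cccc([C@H:2]2[O:6][C:1](=O)[C@@H:9]2F)c1`, is a single molecule with a four-membered lactone ring. In that ring, C1 is the carbonyl carbon, bonded to O6 and C9. C2 and C9 are stereocentres, and the drawing fixes the configuration of both.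

One set of geometries, optimised at B3LYP-D3(BJ)/def2-SVP, serves both levels; the energies are electronic, in the gas phase; reaction energies are differences between the separate, relaxed molecules of the two sides. The reaction energy of this step is -35.4 kcal/mol at B3LYP/def2-SVP, -39.6 kcal/mol at B3LYP-D3(BJ)/def2-SVP: the reaction energy shifts by -4.2 kcal/mol. Among the 383 steps counted for this class, the median shift is -5.6 kcal/mol, with eight of ten between -7.2 kcal/mol and -4.3 kcal/mol; this step is among those counted and lies over that span. For a further step in this class, take 5.6 kcal/mol off the value at B3LYP/def2-SVP, and the result estimates that step's reaction energy at B3LYP-D3(BJ)/def2-SVP, give or take 1.6 kcal/mol, as far as that span reaches from the median; such a margin covers the move from one level to the other and says nothing of the error left at the second. This step by the rule: -35.4 kcal/mol less 5.6 kcal/mol comes to -41.0 kcal/mol, against -39.6 kcal/mol at B3LYP-D3(BJ)/def2-SVP; the two values lie 1.4 kcal/mol apart, inside the margin; since the margin is the span's longer side, a step beyond the end nearer the median can still lie inside it.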